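Start with what you can read off the drawing. The acetoxymethyl member is `C[C:6]([CH:1]=[CH2:9])=[CH2:5].CC(=O)OC[CH:7]=[O:3]>>CC(=O)OC[C@H:7]1[CH2:5][C:6](C)=[CH:1][CH2:9][O:3]1`, and the difluoromethyl member is `C[C:6]([CH:1]=[CH2:9])=[CH2:5].FC(F)[CH:7]=[O:3]>>C[C:6]1=[CH:1][CH2:9][O:3][C@H:7](C(F)F)[CH2:5]1`. Both use the same diene, `[CH2:9]=[CH:1][C:6](=[CH2:5])C`, with a methyl group on C6 and with C5 and C9 as its end carbons. The partner is an aldehyde, `CC(=O)OC[CH:7]=[O:3]` in one member and `[O:3]=[CH:7]C(F)F` in the other, with its carbon labelled C7 and its oxygen O3.

Which bonds must change? C5-C7 forms and C9-O3 forms, and a ring closes. C7-O3 drops to a single bond, C1-C9 drops to a single bond, C5-C6 drops to a single bond, and C6-C1 rises to a double bond.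

What has been changed between the two members? One group, and it stands directly on C7, an atom that takes part in a new bond. In each member that group reaches C7 through a carbon atom. That carbon bears two fluorine atoms in one case and the oxygen of an ester in the other. Nothing else differs.

What would you guess from the structures alone? The forecaster reasoned that the diene would donate and the carbonyl would accept. It expected that a more electron-poor C7 should bring a lower barrier. The forecaster judged that two fluorine atoms would pull harder through that single bond than one ester oxygen. It expected the difluoromethyl member to have the lower barrier, and it guessed a figure for the gap as well.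

The setting, unless another is named: electronic energy, ωB97M-V/def2-TZVP//B3LYP-D3(BJ)/def2-SVP, the gas phase, with a barrier measured from the separated molecules. The blind forecast that the difluoromethyl member would have the lower barrier holds: the barrier in electronic energy above the separated molecules at ωB97M-V/def2-TZVP//B3LYP-D3(BJ)/def2-SVP in the gas phase for the acetoxymethyl member, 22.8 kcal/mol, is higher than that for the difluoromethyl member, 18.1 kcal/mol. On the size of the gap, the blind forecast of 2.5 kcal/mol for the gap by which the difluoromethyl member would lie below the other, both barriers taken in electronic energy above the separated molecules at ωB97M-V/def2-TZVP//B3LYP-D3(BJ)/def2-SVP in the gas phase, came out 2.2 kcal/mol too small. The barrier in electronic energy above the separated molecules at ωB97M-V/def2-TZVP//B3LYP-D3(BJ)/def2-SVP in the gas phase of the acetoxymethyl member lies 4.7 kcal/mol above that of the difluoromethyl member.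

Now put the two transition states side by side, and decide for yourself what you make of them. Bond orders are Wiberg bond orders in the IAO basis, at B3LYP-D3(BJ)/def2-SVP. Where do you look? Start at C5-C7, the new bond that ends on the carbon carrying the changed group, and then take C9-O3 at the other end of the ring. The two members are about the same in the mean share of their change in bond order that the two forming bonds have made, the share of its change in bond order that C5-C7 has made and the share of its change in bond order that C9-O3 has made, all at the transition state. Now take the two bonds inside one structure: C5-C7 is further along than C9-O3 at the transition state of the difluoromethyl member.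

How evenly do the two bonds change in each member? The synchronicity at the transition state of the difluoromethyl member, 0.76, is smaller than that at the transition state of the acetoxymethyl member, 0.82.

And where does the step end? The reaction energy in electronic energy between the separate, relaxed molecules of the two sides at ωB97M-V/def2-TZVP//B3LYP-D3(BJ)/def2-SVP in the gas phase for the difluoromethyl member, -34.6 kcal/mol, is lower than that for the acetoxymethyl member, -28.5 kcal/mol.

What happens at the geometry's own level? The barrier in electronic energy above the separated molecules at B3LYP-D3(BJ)/def2-SVP in the gas phase for the acetoxymethyl member, 16.6 kcal/mol, is higher than that for the difluoromethyl member, 11.8 kcal/mol.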